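How high is the barrier of this step, and from where do I count it?

Look at the drawing first: `[N-:8]=[N+:5]=[O:9].COC(OC)[CH:1]=[CH2:3]>>COC(OC)[C@H:1]1[O:9][N:5]=[N:8][CH2:3]1`. C1 carries a carbon with two methoxy groups, and C1 is joined by a double bond to C3, a bare methylene end. The other partner is a chain of three atoms, with N8 at one end, O9 at the other and N5 in the middle. Two bonds form, O9-C1 and N8-C3, and the product is a ring of five atoms. The C1-C3 double bond drops to a single bond, and so does O9-N5.

As drawn, from left to right, this step is a 1,3-dipolar cycloaddition of nitrous oxide to an alkene.

From the structures alone, what would one expect? The forecaster reasoned that the chain would be a reluctant partner. It thought that the end atoms would overlap poorly with the alkene. The chain should have to bend before the new bonds could form. The forecaster judged that bending to be the main cost of the barrier. Trading two pi bonds for two sigma bonds should release energy. The forecaster reasoned that the weak nitrogen-oxygen single bond of the product would give part of that back. The forecaster concluded that the reaction would be moderately downhill.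

Now let us fix the convention: unless the sentence names something else, read every energy as electronic energy at ωB97M-V/def2-TZVP on geometries from B3LYP-D3(BJ)/def2-SVP in the gas phase and every barrier as measured from the separated molecules. For the bare climb, the calculation finds a barrier of 27.8 kcal/mol at ωB97M-V/def2-TZVP//B3LYP-D3(BJ)/def2-SVP in the gas phase, in electronic energy, above the separated molecules. The blind forecast of 29.0 kcal/mol for the barrier in electronic energy above the separated molecules at ωB97M-V/def2-TZVP//B3LYP-D3(BJ)/def2-SVP in the gas phase was 1.2 kcal/mol too high, which counts as a hit.

That is one number of several for the same saddle point. Next on the ladder of energies stands a barrier of 28.8 kcal/mol at ωB97M-V/def2-TZVP//B3LYP-D3(BJ)/def2-SVP in the gas phase, in electronic energy with zero-point energy, above the separated molecules. Enthalpy comes after it, with a barrier of 28.0 kcal/mol at ωB97M-V/def2-TZVP//B3LYP-D3(BJ)/def2-SVP in the gas phase, in enthalpy, above the separated molecules.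

The free energy of activation is the gap in free energy between the saddle point and the starting state, for a chosen standard state. The harmonic treatment yields a barrier of 39.5 kcal/mol at ωB97M-V/def2-TZVP//B3LYP-D3(BJ)/def2-SVP in the gas phase, in free energy (harmonic, 1 atm), above the separated molecules. A separate treatment of the low modes brings a barrier of 39.9 kcal/mol at ωB97M-V/def2-TZVP//B3LYP-D3(BJ)/def2-SVP in the gas phase, in free energy (low modes after Grimme, 1 atm), above the separated molecules. A switch of standard state leads to a barrier of 37.6 kcal/mol at ωB97M-V/def2-TZVP//B3LYP-D3(BJ)/def2-SVP in the gas phase, in free energy (harmonic, 1 M), above the separated molecules. With both changes in place we reach a barrier of 38.0 kcal/mol at ωB97M-V/def2-TZVP//B3LYP-D3(BJ)/def2-SVP in the gas phase, in free energy (low modes after Grimme, 1 M), above the separated molecules.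

So far every count began at the separated molecules. The two partners also form a complex at the reactant end of the path, and that minimum is a starting point of its own. Taking it as the zero, we have a barrier of 30.2 kcal/mol at ωB97M-V/def2-TZVP//B3LYP-D3(BJ)/def2-SVP in the gas phase, in electronic energy, above the complex of the two partners. In free energy, the same zero brings a barrier of 33.9 kcal/mol at ωB97M-V/def2-TZVP//B3LYP-D3(BJ)/def2-SVP in the gas phase, in free energy (harmonic, 1 M), above the complex of the two partners.

How far apart do the two zeros lie? Counted from the complex of the two partners the barrier in electronic energy at B3LYP-D3(BJ)/def2-SVP in the gas phase is 3.6 kcal/mol higher than counted from the separated molecules. One caution: in a basis of this size each partner borrows the other's basis functions once the two are close, which lowers the complex and the transition state by a few kcal/mol against the separated molecules (basis-set superposition).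

Finally, where does the step lead? It ends with a -15.5 kcal/mol reaction energy at ωB97M-V/def2-TZVP//B3LYP-D3(BJ)/def2-SVP in the gas phase, in electronic energy, between the separate, relaxed molecules of the two sides. The blind forecast of -18.0 kcal/mol for the reaction energy in electronic energy between the separate, relaxed molecules of the two sides at ωB97M-V/def2-TZVP//B3LYP-D3(BJ)/def2-SVP in the gas phase was 2.5 kcal/mol too low. The path carries a -11.4 kcal/mol reaction energy at ωB97M-V/def2-TZVP//B3LYP-D3(BJ)/def2-SVP in the gas phase, in electronic energy, between the minima at the two ends of the path. The geometry method yields a -6.3 kcal/mol reaction energy at B3LYP-D3(BJ)/def2-SVP in the gas phase, in electronic energy, between the minima at the two ends of the path.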